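Given the structures below, how high is the barrier and how far apart are the two reacting atoms at the transition state?

The reaction as drawn is `c12ccccc1cc(cc2)/[CH:2]=[CH:5]/[C:7](=O)/C=C/c1ccc2c(cccc2)c1.C(C[S-:9])O>>c1cccc2c1cc([C@H:2]([S:9]CCO)/[CH:5]=[C:7]([O-])\C=C\c1ccc3ccccc3c1)cc2`. On the left, S9 carries the negative charge of the hydroxyethanethiolate, at the end of a two-carbon chain that bears a hydroxyl group. In the substrate, C2 bears a naphthyl group and is double-bonded to C5, and C5 is attached to the carbonyl carbon C7. On the right, C2-S9 is a new bond, C5-C2 becomes single, C7-C5 turns into a double bond, and the oxygen on C7 becomes singly bonded and carries the negative charge. As drawn, the step is a conjugate addition of a thiolate to an unsaturated carbonyl compound.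

The forecaster was given the drawings, the bonds that change, the method and what was asked, but no number. The forecaster reasoned that in the gas phase the thiolate would be held to the substrate by electrostatics and polarisation. It expected part of that stabilisation to be given up as charge left sulfur, so it argued that a real barrier would remain. The forecaster thought that attack at C2 would cost the conjugation between the naphthyl ring and the double bond. It expected the delocalised enolate and the extended pi system to offset part of that cost. From these effects the forecaster inferred one value for the barrier. The forecaster reasoned that a large, diffuse sulfur anion would attack at long range. It expected charge transfer into the substrate to begin at a long distance, with the new bond at the saddle point longer than a normal carbon-sulfur single bond.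

The source of both energies and geometries is a neural network potential named OrbMol v2. The potential stands in for ωB97M-V/def2-TZVPD. Geometries and energies both carry a correction from a small network trained on similar steps at the potential's target DFT level. Counting starts at the complex of both partners, with gas-phase electronic energy.

The calculation gives the step an 11.7 kcal/mol barrier. The blind guess of 8.0 kcal/mol for the barrier lies 3.7 kcal/mol under the calculated value. The step also has a 10.0 kcal/mol reaction energy, between the minima at either end. Only one starting conformer and arrangement of the partners was followed.

Next come the bonds. GFN2-xTB gave charges and Wiberg bond orders. The saddle point has a bond order of 0.49 for C2-S9 in the transition state, a bond order of 1.34 for C5-C2 and a bond order of 1.27 for C7-C5. Between the partners, the substrate has taken up electron density at the transition state, and the hydroxyethanethiolate has given up electron density at the saddle point.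

Last comes the distance between the reacting atoms. The optimised structures have a C2-S9 separation of 1.92 Å at the path's product end and a C2-S9 distance of 2.23 Å in the transition state. The forecast of 2.40 Å for C2-S9 is 0.17 Å longer than the calculated value. A hydrogen bond that is not drawn joins a hydroxyl hydrogen to S9 at all three points. One barrier of the step, forward or back, lies near the error of the method. The saddle point lies below the separated partners.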